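The forecaster thought of a dipolar cycloaddition on seeing these two structures: an azide adding across a carbon-carbon double bond. Let us stand at the board with that thought for a while. We write the pair out, so that everyone has the labels: partner A is `N#Cc1ccc([N:4]=[N+:7]=[N-:6])cc1`, which bears N4, N6 and N7, and partner B is `[CH2:3]=[CH:8]C(N)=O`, which bears C3 and C8.

In partner A, the chain N4, N7, N6 hangs on the ring through N4, and the para position of that ring carries the cyano group. In partner B, C8 carries the amide group and C3 is the bare methylene end. Drawn side by side, N4 goes to C3 and N6 goes to C8, so N4-C3 forms and N6-C8 forms in the same step. N4-N7 drops to a single bond and C3-C8 drops to a single bond. The drawn product holds a ring of five atoms: N4, N7, N6, C8 and C3.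

How high should the climb be? The forecaster reasoned that a barrier here would be paid for by bending partner A and pyramidalizing partner B. It reasoned that the cyano group should lower the occupied orbitals of partner A and make it a poorer donor, and that this should raise the barrier somewhat. The amide group on partner B was thought to compensate in part. The forecaster inferred a single figure for the barrier from these costs.

What about the two new bonds at the saddle point? The forecaster reasoned that N4 should be the nucleophilic end of the dipole and should attack the electrophilic end at C3. It expected N6 to close onto C8, where the amide group should stabilize the developing charge. The forecaster judged that the N4-C3 contact would be the dominant donor-acceptor interaction. It expected N4-C3 to be the shorter of the two and N6-C8 the longer. The forecaster assumed that both bonds would still be long at the saddle point, and it concluded that the transition state would be central.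

Now we let the calculation speak. Before any number goes on the board, a word on conventions: energies are given in electronic energy at B3LYP-D3(BJ)/def2-TZVP//B3LYP-D3(BJ)/def2-SVP in the gas phase, unless something else is named, and a barrier is counted from the separated molecules.

We begin with the separate molecules. Partner A comes with the HOMO of partner A at -6.9 eV at B3LYP-D3(BJ)/def2-SVP and the LUMO of partner A at -2.1 eV at B3LYP-D3(BJ)/def2-SVP. Partner B comes with the HOMO of partner B at -6.9 eV at B3LYP-D3(BJ)/def2-SVP and the LUMO of partner B at -1.0 eV at B3LYP-D3(BJ)/def2-SVP. Crossing the two, the gap from the HOMO of partner A to the LUMO of partner B at B3LYP-D3(BJ)/def2-SVP, 5.9 eV, is larger than the gap from the HOMO of partner B to the LUMO of partner A at B3LYP-D3(BJ)/def2-SVP, 4.8 eV.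

Between the two ends of the step the calculation has a reaction energy of -25.0 kcal/mol in electronic energy between the separate, relaxed molecules of the two sides at B3LYP-D3(BJ)/def2-TZVP//B3LYP-D3(BJ)/def2-SVP in the gas phase. Between those ends, the path runs in one stage.

Now the height of the climb. Keeping the structures of the saddle point and of the minima on both sides as B3LYP-D3(BJ)/def2-SVP gave them, the barrier in electronic energy above the separated molecules in the gas phase is 9.8 kcal/mol at B3LYP-D3(BJ)/def2-SVP, 13.7 kcal/mol at M06-2X/6-31G(d), 16.1 kcal/mol at ωB97M-V/def2-TZVP, 17.8 kcal/mol at ωB97X-D/def2-TZVP and 13.5 kcal/mol at B3LYP-D3(BJ)/def2-TZVP. The blind forecast of 19.5 kcal/mol for the barrier in electronic energy above the separated molecules at B3LYP-D3(BJ)/def2-TZVP//B3LYP-D3(BJ)/def2-SVP in the gas phase came out 6.0 kcal/mol too high.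

Back to geometry. The finished ring is our yardstick, with N4-C3 at 1.46 Å at the product end of the path and N6-C8 at 1.48 Å. Turning to the saddle point, the optimised structure has N4-C3 at 2.11 Å at the transition state. The forecast of 2.12 Å for N4-C3 came out 0.01 Å too long, which counts as a hit. The other forming bond stands at N6-C8 at 2.21 Å. The forecast of 2.35 Å for N6-C8 came out 0.14 Å too long, which counts as a hit. Side by side on the board, N6-C8 at the transition state, 2.21 Å, is longer than N4-C3, 2.11 Å.

What has happened to the bonding by this point? We need one more convention for that: the bond orders are of Wiberg's kind, in the IAO basis and the charges are IAO charges, at B3LYP-D3(BJ)/def2-SVP. The forming bonds carry an N4-C3 bond order of 0.34 at the transition state and an N6-C8 bond order of 0.32. The remaining three bonds carry an N4-N7 bond order of 1.39, a C3-C8 bond order of 1.53 and an N7-N6 bond order of 2.12. On the charges, partner A has taken up 0.04 e of charge at the transition state, and partner B has given up 0.04 e of charge at the transition state.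

Counted as progress along the path, N4-C3 has made 35% of its change in bond order at the transition state, and N6-C8 has made 32% of its change in bond order. The two forming bonds have made 34% of their change in bond order on average. At the transition state, N4-C3 and N6-C8 are about equally far along. As to the look of the saddle point, the blind forecast that the transition state would be central does not hold: the transition state is early. This step's reaction energy is better taken from ωB97M-V/def2-TZVP, which on the same geometries gives -33.7 kcal/mol.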